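Which groups sit on the reacting atoms? In `C/[N+:7]([CH2-:6])=[CH:1]/[C:9](C)=O` the nitrogen N7 carries a methyl group and a formal positive charge, and it is joined to two carbons. C6 is a bare methylene end drawn with the negative charge. C1 bears one hydrogen and the acetyl group, attached through its carbonyl carbon C9. In `C/[CH:4]=[CH:5]/C` the double bond joins C4 and C5, each of which bears one methyl group, and the two methyl groups are drawn trans.

Which bonds must change? The reaction as drawn is `C/[N+:7]([CH2-:6])=[CH:1]/[C:9](C)=O.C/[CH:4]=[CH:5]/C>>C[N:7]1[CH2:6][C@@H:5](C)[C@H:4](C)[C@H:1]1[C:9](C)=O`. Two bonds form, C1-C4 and C6-C5, and C4-C5 and C1-N7 each drop to a single bond. N7 stays joined to both of its carbons and loses its formal charge, as C6 loses its own. The product is a five-membered ring holding one nitrogen, with the acetyl group and the two methyl groups on neighbouring ring carbons.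

Where do the two paths part? They start from the same two molecules and make the same two bonds, so they differ by name only in the product they reach. Path 1 leads to `C[C:9](=O)[C@@H:1]1[C@@H:4](C)[C@H:5](C)[CH2:6][N:7]1C` and path 2 to `C[C:9](=O)[C@@H:1]1[C@H:4](C)[C@@H:5](C)[CH2:6][N:7]1C`. These two are drawn with the same configuration at C1 and the opposite one at both C4 and C5.

What might decide between them? The forecaster reasoned that the methyl group on C4 would end up trans to the acetyl group on path 1. It reasoned that this methyl group would stand cis to the acetyl group on path 2 and would have to pass close to the carbonyl as C1-C4 formed. The forecaster thought that the methyl group on C5 would meet little at the methylene end C6. The forecaster expected that path 1 would have the lower barrier.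

Unless the sentence names something else, read every energy as electronic energy at ωB97M-V/def2-TZVP on geometries from B3LYP-D3(BJ)/def2-SVP in the gas phase and every barrier as measured from the separated molecules. Now the barriers. The blind forecast that path 1 would have the lower barrier does not hold: the barrier in electronic energy above the separated molecules at ωB97M-V/def2-TZVP//B3LYP-D3(BJ)/def2-SVP in the gas phase on path 1, 8.1 kcal/mol, and that on path 2, 8.9 kcal/mol, are about the same.

By bond order is meant the Wiberg bond order in the IAO basis, at B3LYP-D3(BJ)/def2-SVP. How far have the forming bonds come at each saddle point? The calculation has the acetyl carbonyl group s-cis to the reacting C1-N7 double bond at both. On path 1 the optimised structure shows lengths of 2.52 Å for C1-C4 and 2.20 Å for C6-C5 at the transition state of path 1, with a synchronicity of 0.77 at the transition state of path 1. The two forming bonds have made 31% of their change in bond order on average at the transition state of path 1.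

Path 2 comes to lengths of 2.72 Å for C1-C4 and 2.09 Å for C6-C5 at the transition state of path 2, with a synchronicity of 0.66 at the transition state of path 2. The two forming bonds have made 32% of their change in bond order on average at the transition state of path 2. On the balance between its two bonds, at the transition state of path 2, C1-C4 is less advanced than C6-C5.

What separates the two barriers? The barrier in electronic energy above the separated molecules at ωB97M-V/def2-TZVP//B3LYP-D3(BJ)/def2-SVP in the gas phase of path 2 and that of path 1 lie 0.8 kcal/mol apart, which counts as about the same. Path 1 and path 2 lie too close to name a winner.

In what do the two transition states differ? Take the bond joining the acetyl-bearing carbon to the alkene: C1-C4 at the transition state of path 1, 2.52 Å, is shorter than that bond at the transition state of path 2, 2.72 Å. At the methylene end, C6-C5 at the transition state of path 1, 2.20 Å, is longer than that bond at the transition state of path 2, 2.09 Å. Next comes the balance between the two bonds, where the synchronicity at the transition state of path 1, 0.77, is larger than that at the transition state of path 2, 0.66. On the mean progress, the mean share of their change in bond order that the two forming bonds have made at the transition state of path 1, 31%, and that at the transition state of path 2, 32%, are about the same. The transition state is early in both paths.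

What do the two reactions come to overall? Path 1 has a reaction energy on path 1 of -56.7 kcal/mol in electronic energy between the separate, relaxed molecules of the two sides at ωB97M-V/def2-TZVP//B3LYP-D3(BJ)/def2-SVP in the gas phase. Path 2 has a reaction energy on path 2 of -55.7 kcal/mol in electronic energy between the separate, relaxed molecules of the two sides at ωB97M-V/def2-TZVP//B3LYP-D3(BJ)/def2-SVP in the gas phase.

One more pair of barriers comes from the method behind the geometries. The barrier in electronic energy above the separated molecules at B3LYP-D3(BJ)/def2-SVP in the gas phase on path 1, 3.9 kcal/mol, and that on path 2, 3.5 kcal/mol, are about the same.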